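`C/[N+:3]([CH2-:6])=[CH:4]/C#N.C[C:8]#[CH:1]>>C[N:3]1[CH2:6][CH:1]=[C:8](C)[C@@H:4]1C#N`

`C=C/[CH:4]=[N+:3](/C)[CH2-:6].C[C:8]#[CH:1]>>C=C[C@@H:4]1[N:3](C)[CH2:6][CH:1]=[C:8]1C`

One class holds both reactions shown: taken from left to right as drawn, either one is a 1,3-dipolar cycloaddition of an azomethine ylide to an alkyne.

In both the cyano member and the vinyl member, the left-hand side holds two separate molecules. One is the alkyne, with C8 carrying a methyl group and C1 a hydrogen. The other is an open-chain ylide, in which N3 carries a methyl group and a formal positive charge, C6 is a methylene end with a formal negative charge, and C4 is joined to N3 by a double bond. The right-hand side is one neutral molecule with a five-membered ring of N3, C6, C1, C8 and C4. Two bonds are new there: C4-C8 and C6-C1. The C8-C1 triple bond stands as a double bond in the ring, and C4-N3 drops to a single bond. No connection between atoms present on the left-hand side is gone on the right-hand side. The changed group is a cyano group in the cyano member and a vinyl group in the vinyl member. On each side of each reaction it sits directly on C4, an atom whose bonds change.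

Structures are not part of the comparison: reactants and products are those optimised at B3LYP-D3(BJ)/def2-SVP for both levels; both reaction energies are defined alike: the difference between the separate, relaxed molecules of the two sides, with the left-hand side subtracted; neither the kind of energy nor the medium changes: each number is an electronic reaction energy in the gas phase; which member has the lower, that is the more negative, reaction energy is said only for differences above 1.0 kcal/mol.

For the reaction energy at M06-2X/def2-TZVP the calculation returns -70.9 kcal/mol for the cyano member and -75.2 kcal/mol for the vinyl member: the vinyl member is lower in reaction energy by 4.3 kcal/mol.

At ωB97M-V/def2-TZVP the reaction energy of the cyano member is -76.0 kcal/mol and that of the vinyl member -81.4 kcal/mol; the vinyl member's reaction energy is the lower of the two, by 5.4 kcal/mol.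

The difference, the vinyl member's reaction energy less the cyano member's, is what a formal exchange would cost or give: the vinyl member's reaction forwards together with the cyano member's backwards.

On going from M06-2X/def2-TZVP to ωB97M-V/def2-TZVP the reaction energy of the cyano member shifts by -5.1 kcal/mol, the one of the vinyl member by -6.2 kcal/mol; with its sign, the difference is -4.3 kcal/mol before and -5.4 kcal/mol after the change, 1.1 kcal/mol apart.

For 545 pairs from 374 reactions of the class, a pair's difference changes by a median of 0.3 kcal/mol, against 5.4 kcal/mol for a reaction energy alone, both as sizes; in eight pairs out of ten the change is 0.9 kcal/mol or less; a lower member is named at M06-2X/def2-TZVP in 467 pairs; at ωB97M-V/def2-TZVP that member stays lower in 461, gives way in none, and the call is too close in 6; this pair was itself counted.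

If the pair is a new one of this class, no correction is applied: the difference at M06-2X/def2-TZVP is taken over at ωB97M-V/def2-TZVP, and eight times out of ten that misses by 0.9 kcal/mol or less; in 461 of the 467 ranked pairs the lower member stays the same; single reaction energies are shifted at least twice as much, 5.4 kcal/mol against 0.3 kcal/mol in the median; agreement between the two settings is counted; the accuracy of either level is a separate matter.

This pair's own difference changes by 1.1 kcal/mol between the two settings, outside the rule's 0.9 kcal/mol; and the vinyl member keeps the lower reaction energy from M06-2X/def2-TZVP to ωB97M-V/def2-TZVP.

How often such an estimate holds was counted on some computed cases of the class; for further cases it may hold less often.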